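Student: How high is the barrier when `C=[CH:8][C:7](C)(O)[NH:9][CH:6]=[O:2]` falls apart in a single event, and what does the transition state look like?

Tutor: Start where the forecaster started, with nothing but the drawn structures. The forecaster thought of this as a fragmentation that pays for three broken sigma bonds with one new sigma bond plus weaker gains elsewhere. It reasoned that a hydrogen shift of this kind would be costly by itself, and that tying it to the expulsion of carbon monoxide from a formamide would add the cost of rupturing a strong amide bond. The forecaster judged that the hydroxyl and methyl groups on C7 would offer only slight help. It also argued that ethylene should be a poor leaving fragment. From all this the forecaster expected a very high barrier. The forecaster reasoned that so costly a bond balance should place the transition state toward the product side. It expected C7-C8 to be strongly stretched there, and it expected N9-C6 to be elongated too, though to a smaller degree, since it thought that the departure of carbon monoxide would trail the hydrogen transfer.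

Now let us read the structures ourselves before any number comes in. The labelled reaction is `C=[CH:8][C:7](C)(O)[NH:9][CH:6]=[O:2]>>[O+:2]#[C-:6].[H]/[N:9]=[C:7](\C)O.C=[CH2:8]`. The formyl hydrogen H6 sits on C6, and C6 is joined to N9. N9 is joined to C7, which carries a methyl group, a hydroxyl group and the vinyl carbon C8. For the products to appear, C6-H6 breaks and C8-H6 forms, which moves the hydrogen onto the vinyl group. C7-C8 breaks, which frees `C=[CH2:8]`. N9-C6 breaks and C6-O2 rises to a triple bond, which frees `[C-:6]#[O+:2]`. What remains is `[H]/[N:9]=[C:7](\C)O`, where C7-N9 rises to a double bond. At the transition state five of the six named atoms form a ring, namely H6, C6, N9, C7 and C8, while O2 stands outside it.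

The natural question to begin with is how far apart the carbons C7 and C8 are. The optimised structures have C7-C8 at 1.52 Å at the reactant end of the path and C7-C8 at 2.09 Å at the transition state. On that distance, the forecast of 2.20 Å for C7-C8 is 0.11 Å longer than the calculated value and counts as a hit. Next comes the amide bond. Here the geometry shows N9-C6 at 1.37 Å at the reactant end of the path and N9-C6 at 1.57 Å at the transition state. The forecast of 1.95 Å for N9-C6 is 0.38 Å longer than the calculated value.

The hydrogen itself deserves a look as well. The saddle point has C8-H6 at 1.21 Å and C6-H6 at 1.64 Å. The vibration that carries the molecule over the top is a single imaginary frequency of 714i cm-1, and of the stretching of the four forming and breaking bonds in the imaginary mode, C6-H6 makes up 37%.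

Lengths tell only part of the tale, and bond orders tell how much of each change is done. A word on definitions: charges are IAO charges and bond orders are Wiberg bond orders in the IAO basis, at B3LYP-D3(BJ)/def2-SVP. For the hydrogen transfer, C6-H6 stands at 70% of its change in bond order at the transition state, and C8-H6 stands at 68% of its change in bond order. For the carbon-carbon bond, C7-C8 stands at 61% of its change in bond order. For the amide bond, N9-C6 stands at 32% of its change in bond order. Across the set, the four forming and breaking bonds have made 57% of their change in bond order on average. As to where the saddle point lies along the way, the blind forecast that the transition state would be late does not hold: this is a central transition state.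

That leaves the energy, which is what you asked about at the start. One convention is needed: unless something else is named, an energy here is an electronic energy at ωB97M-V/def2-TZVP on geometries from B3LYP-D3(BJ)/def2-SVP in the gas phase, and a barrier is counted from the minimum at the reactant end of the path. Between the two ends, the calculation finds a reaction energy in electronic energy between the minima at the two ends of the path at ωB97M-V/def2-TZVP//B3LYP-D3(BJ)/def2-SVP in the gas phase that comes to 16.5 kcal/mol. The climb to the saddle point comes out as a barrier of 85.2 kcal/mol in electronic energy above the minimum at the reactant end of the path at ωB97M-V/def2-TZVP//B3LYP-D3(BJ)/def2-SVP in the gas phase. Set against that figure, the blind forecast of 68.0 kcal/mol for the barrier in electronic energy above the minimum at the reactant end of the path at ωB97M-V/def2-TZVP//B3LYP-D3(BJ)/def2-SVP in the gas phase lies 17.2 kcal/mol under the calculated value.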